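`c1cncc(C/[C:1](=[O+:7]/[O-:2])[CH2:5]c2cccnc2)c1`

H5-O2 has to be made and H5-C5 has to be broken in `c1cncc(C/[C:1](=[O+:7]/[O-:2])[CH2:5]c2cccnc2)c1>>c1cncc(C/[C:1]([O:7][OH:2])=[CH:5]\c2cccnc2)c1`. The step drawn here, read from left to right, is a 1,4-shift of a hydrogen from the syn alkyl group of a carbonyl oxide to its end oxygen. The reactant is a carbonyl oxide. Its carbon, C1, is doubly bonded to O7, and O7 is singly bonded to the end oxygen, O2. As drawn, O7 carries a formal plus charge and O2 a formal minus charge. C1 has two further neighbours, C5 and an unlabelled carbon, and both are methylene carbons. Each of these carries a pyridine ring, attached through the ring carbon next but one to the nitrogen, and the two arms on C1 are alike as drawn. C5 bears H5, a second hydrogen and one of the pyridine rings. The atoms between the two ends of the shift are C1 and O7, in the chain C5, C1, O7, O2. The product is a vinyl hydroperoxide and carries no formal charges. The former H5 now sits on O2, which is the hydroxyl end of the hydroperoxide group on C1. C5-C1 rises to a double bond, and C1-O7 drops to a single bond. C5 now bears one hydrogen and its pyridine ring. Electronic energies in the gas phase, barriers from the reactant at its lowest located minimum; both levels on geometries from B3LYP-D3(BJ)/def2-SVP. This step's barrier is 13.8 kcal/mol at B3LYP/def2-SVP and 14.3 kcal/mol at B3LYP-D3(BJ)/def2-SVP: it moves by +0.5 kcal/mol. That move has a median of +0.2 kcal/mol in its class (52 steps computed alike) and runs from -0.6 kcal/mol to +1.9 kcal/mol in eight of ten: this step lies inside that span. A small median move, +0.2 kcal/mol: the allowance is what to mind; the barrier at B3LYP-D3(BJ)/def2-SVP of a next step computed alike is estimated by its barrier at B3LYP/def2-SVP with the class's median added, give or take 1.7 kcal/mol: of the steps counted, eight of ten or more bear that out. On this step itself the barrier at B3LYP/def2-SVP lies 0.5 kcal/mol from the one at B3LYP-D3(BJ)/def2-SVP; the median added brings it to 14.0 kcal/mol, 0.3 kcal/mol away: within the allowance. This step belongs to the 52 steps counted.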